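The forecaster thought first of the ester on the diazo carbon and of the pyridyl ring on the alkyne. The drawn step is `COC(=O)[CH:7]=[N+:3]=[N-:4].c1ccc([C:1]#[CH:8])nc1>>COC(=O)[C@H:7]1[N:3]=[N:4][C:1](c2ccccn2)=[CH:8]1`. As drawn, from left to right, this step is a 1,3-dipolar cycloaddition of a diazo compound to an alkyne. Partner A is `COC(=O)[CH:7]=[N+:3]=[N-:4]`, which bears N3, N4 and C7, and partner B is `[CH:8]#[C:1]c1ccccn1`, which bears C1 and C8. C7 carries the ester group and one hydrogen, C1 carries the pyridyl ring, and C8 carries one hydrogen. Two bonds form, C7-C8 and N4-C1, and they close a five-membered ring of C7, N3, N4, C1 and C8. C7-N3 drops to a single bond in the product, and C8-C1 drops from a triple to a double bond.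

The forecaster reasoned that the ester would make C7 the more reactive end of the diazo group. It reasoned that the pyridyl ring would polarise the alkyne and make the unsubstituted C8 the more electrophilic carbon. These matched polarities should make C7-C8 the shorter forming bond at the transition state. N4-C1 was expected to stay noticeably longer because it joins the substituted carbon to the less reactive nitrogen end. The transition state should be early, with both forming bonds long. The forecaster judged that additions of this kind to an alkyne activated only by an aryl ring should be fairly slow. It assumed that the entropy of bringing the two molecules together would already be paid in the complex.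

In the calculation, the reacting atoms form a ring of five atoms at the saddle point, and the ester is s-trans, with the oxygen of the carbonyl group on the side of its bond to C7 away from the double bond C7-N3. The path has a single stage. The optimised saddle point has C7-C8 measuring 2.12 Å at the transition state. The forecast of 2.22 Å for C7-C8 was 0.10 Å too long, which counts as a hit. The other forming bond appears as N4-C1 measuring 2.40 Å. The forecast of 2.62 Å for N4-C1 was 0.22 Å too long. For comparison, the path ends with C7-C8 measuring 1.49 Å at the product end of the path and N4-C1 measuring 1.44 Å.

How far have the bonds come at the saddle point? The bond orders are of Wiberg's kind, in the IAO basis and the charges are IAO charges, at B3LYP-D3(BJ)/def2-SVP. The two new contacts carry a bond order of 0.36 for C7-C8 at the transition state and a bond order of 0.22 for N4-C1. Among the bonds already present, the same structure has a bond order of 1.23 for C7-N3, a bond order of 2.49 for C8-C1 and a bond order of 2.34 for N3-N4. In terms of progress, C7-C8 stands at 35% of its change in bond order, and N4-C1 stands at 21% of its change in bond order. On average the two forming bonds stand at 28% of their change in bond order. Along the path N4-C1 lags behind C7-C8, and the structure has a synchronicity of 0.74 at the transition state. The blind forecast that the transition state would be early holds: the saddle point is early. Between the two molecules, partner A has given up 0.11 e of charge at the transition state, and partner B has taken up 0.11 e of charge at the transition state.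

The energies come next. For these, the setting, unless another is named: free energy (low modes after Grimme, 1 M), ωB97M-V/def2-TZVP//B3LYP-D3(BJ)/def2-SVP, the gas phase, with a barrier measured from the complex of the two partners. Reaching the saddle point takes 19.7 kcal/mol of electronic energy to distort partner A into its transition-state shape at B3LYP-D3(BJ)/def2-SVP in the gas phase. The alkyne partner needs 8.9 kcal/mol of electronic energy to distort partner B into its transition-state shape at B3LYP-D3(BJ)/def2-SVP in the gas phase. Set against these costs stands an electronic interaction energy of -14.3 kcal/mol between the two distorted partners at the transition state at B3LYP-D3(BJ)/def2-SVP in the gas phase. The whole step comes out with a reaction energy of -36.3 kcal/mol between the minima at the two ends of the path, in free energy (low modes after Grimme, 1 M) at ωB97M-V/def2-TZVP//B3LYP-D3(BJ)/def2-SVP in the gas phase. The electronic profile has a barrier of 14.2 kcal/mol above the separated molecules, in electronic energy at B3LYP-D3(BJ)/def2-SVP in the gas phase. The climb from the complex comes out as a barrier of 24.7 kcal/mol above the complex of the two partners, in free energy (low modes after Grimme, 1 M) at ωB97M-V/def2-TZVP//B3LYP-D3(BJ)/def2-SVP in the gas phase. The blind forecast of 23.0 kcal/mol for the barrier in free energy (low modes after Grimme, 1 M) above the complex of the two partners at ωB97M-V/def2-TZVP//B3LYP-D3(BJ)/def2-SVP in the gas phase was 1.7 kcal/mol too low, which counts as a hit.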